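Here is the step for today: `Brc1ccc([C@@H:5]2[CH:8]=[CH:7][O:9]2)cc1>>Brc1ccc(/[CH:5]=[CH:8]\[CH:7]=[O:9])cc1`. What sits on the reacting atoms? C5 carries one hydrogen and a para-bromophenyl ring, and C7 and C8 carry one hydrogen each. O9 has only its two ring neighbours, C5 and C7. The bromine stands on the aryl ring, opposite the carbon attached to C5, and it is no reacting atom.

Now look at the ring. The reactant holds a ring of four atoms, three carbons and one oxygen. Walk round it: C5 is joined to C8, C8 is double-bonded to C7, C7 is joined to O9, and O9 is joined back to C5. C5 has four different neighbours, and the drawing marks it as a stereocentre. The aryl ring is attached to that saturated carbon, so in the reactant it is cut off from the double bond between C7 and C8.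

And the product? It is an open chain. The aryl ring stands on C5, C5 is double-bonded to C8, C8 is singly bonded to C7, and C7 is double-bonded to O9, with a hydrogen on C7: an aldehyde. C5 is no longer a stereocentre. As drawn, the aryl ring and C7 are cis across the double bond between C5 and C8. Single and double bonds now alternate in one unbroken row from the aryl ring to the oxygen.

Which bonds have to change? One bond breaks, O9-C5, and no bond forms between atoms that were apart. Two electron pairs do the bookkeeping: the pair of O9-C5 is redrawn between C8 and C5, and the second pair of C7-C8 is redrawn between O9 and C7. Every bond of the ring is touched.

How high is the pass between these two structures?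

Each number in a solvent rests on single points at the gas-phase geometries, in electronic energy at B3LYP-D3(BJ)/def2-SVP, and is set against the gas phase; the barrier is counted from the minimum at the reactant end of the path; up to 0.5 kcal/mol counts as about the same. For this ring opening the calculation gives a barrier of 23.8 kcal/mol in the gas phase. The conductor-like model lowers the barrier by 1.8 kcal/mol in acetonitrile and lowers it by 1.0 kcal/mol in toluene. SMD lowers the barrier by 1.3 kcal/mol in acetonitrile and lowers it by 0.6 kcal/mol in toluene. The conductor-like model and SMD lie within 0.5 kcal/mol of each other in the barrier, for each solvent. The charges are IAO charges. The labelled atoms are, as drawn, C5, C7, C8 and O9, the ring atoms of the reactant: O9-C5 breaks, O9-C7 rises to a double bond, C8-C5 rises to a double bond, and C7-C8 drops to a single bond. The labelled atoms bear 0.22 e more charge, whatever its sign, at the transition state than at the reactant end of the path. In every 100 steps computed alike whose labelled atoms bear over 0.10 e more charge, signs aside, at the transition state, acetonitrile in the conductor-like model lowers the barrier in 64, raises it in 15 and leaves it about the same in 21: this step belongs to the 64 with the lower barrier; in SMD acetonitrile lowers this step's barrier.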